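`C1CC1[N+:7](=[CH2:8])[O-:1].C/[CH:6]=[CH:4]/CO`

Start with what sits where. In the left-hand molecule N7 carries a cyclopropyl group and a formal positive charge. O1 is bonded to N7 and carries a formal negative charge. C8 is a methylene end, double-bonded to N7. In the right-hand molecule C4 and C6 are the two alkene carbons: C6 carries a methyl group, C4 a hydroxymethyl group, and each has one hydrogen.

The whole thing as drawn: `C1CC1[N+:7](=[CH2:8])[O-:1].C/[CH:6]=[CH:4]/CO>>C[C@@H:6]1[O:1][N:7](C2CC2)[CH2:8][C@H:4]1CO`. The step drawn here, read from left to right, is a 1,3-dipolar cycloaddition of a nitrone to an alkene.

Now read the product side. Two bonds form, C8-C4 and O1-C6. C8-N7 drops to a single bond, and C4-C6 drops to a single bond. The new ring runs through O1, N7, C8, C4 and C6. N7 now has three single bonds, to O1, C8 and the cyclopropyl group, and the product carries no formal charges. The methyl group stays on C6 and the hydroxymethyl group stays on C4, both outside the ring. At the transition state the reacting atoms form a ring of five atoms, and the shape is exo, with the methyl group as the reference group.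

Conventions for these notes come next. The level is B3LYP-D3(BJ)/def2-SVP in the gas phase, the energies are given in electronic energy and a barrier is counted from the complex of the two partners, unless something else is named. By bond order is meant the Wiberg bond order in the IAO basis. Three things stay open from the drawing: the place of the transition state, the height of the barrier and the progress of the forming bonds.

Where does the transition state lie? 50% of the stretch of the path in which the bonds change lies before the transition state. The atoms to watch there are C8, C4, O1 and C6. Once 50% of the stretch of the path in which the bonds change lies behind, the electronic energy at B3LYP-D3(BJ)/def2-SVP in the gas phase has come to 15.4 kcal/mol above the complex of the two partners; C8-C4 measures 2.10 Å (bond order 0.43), O1-C6 measures 2.15 Å (0.33).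

How high is the barrier itself? The calculation gives a barrier of 15.4 kcal/mol at B3LYP-D3(BJ)/def2-SVP in the gas phase, in electronic energy, above the complex of the two partners. Beside it stands a barrier of 18.0 kcal/mol at ωB97M-V/def2-TZVP//B3LYP-D3(BJ)/def2-SVP in the gas phase, in electronic energy, above the complex of the two partners.

How far have the two forming bonds come at the transition state? Early or late is judged here by the bond orders: on average the two forming bonds have come 40% of their way at the transition state (early under 40%, late over 60%), which makes it central; the place on the way, in per cent of the stretch, is a second measure. Along the path the bonds change in one stage.

Then C8-C4 and O1-C6 again, at a point beyond the saddle. Once 97% of the stretch of the path in which the bonds change lies behind, the electronic energy at B3LYP-D3(BJ)/def2-SVP in the gas phase has come to 11.8 kcal/mol below the complex of the two partners; C8-C4 measures 1.57 Å (bond order 0.94), O1-C6 measures 1.63 Å (0.83).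

The path goes on beyond the point at 97% of that stretch: the energy there is still 7.8 kcal/mol above the minimum at the product end of the path. The step as drawn has a reaction energy of -19.6 kcal/mol at B3LYP-D3(BJ)/def2-SVP in the gas phase, in electronic energy, between the minima at the two ends of the path.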